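`C[C:5](C)=[S+:8][O-:1].O=C/[CH:7]=[CH:6]/C(F)(F)F>>C[C:5]1(C)[S:8][O:1][C@H:7](C=O)[C@H:6]1C(F)(F)F`

`C[C:5](C)=[S+:8][O-:1].CC/[CH:6]=[CH:7]/C=O>>CC[C@H:6]1[C:5](C)(C)[S:8][O:1][C@@H:7]1C=O`

The two reactions shown share their class: either one, taken from left to right as drawn, is a 1,3-dipolar cycloaddition of a sulfine (a thiocarbonyl oxide) to an alkene.

The single change between the two structures is the group on C6: the trifluoromethyl member carries a trifluoromethyl group there, the ethyl member an ethyl group. On the left-hand side of each reaction stand two separate molecules. One is the same sulfine in both members, with two methyl groups on C5, a double bond from C5 to S8, a positive formal charge on S8 and a negative formal charge on O1. The other is an alkene whose double bond joins C6 and C7, with a formyl group on C7. On the right-hand side stands one neutral molecule, a ring of five atoms that runs through C5, C6, C7, O1 and S8 and closes back to C5. Two bonds are new there: C5-C6 and O1-C7. No link between two atoms is gone: C5-S8 drops to a single bond, C6-C7 drops to a single bond, and the formal charges on S8 and O1 are absent. On both sides the changed group stands directly on C6, an atom whose bonds change: it has a double bond on the left-hand side and the new bond C5-C6 on the right-hand side.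

What is compared throughout is the reaction energy at B3LYP-D3(BJ)/def2-SVP in the gas phase; the structures of reactants and products were optimised once, at B3LYP-D3(BJ)/def2-SVP, and their harmonic frequencies come from that level too; either member's reaction energy is a difference between the separate, relaxed molecules of the two sides: right-hand side less left-hand side; lower means further towards the negative; at 1.0 kcal/mol or less apart, two reaction energies are too close to call; each free energy is that of ideal gases at 1 atm and 298.15 K; where two molecules become one, the free motion of two is traded for vibration in one, and the entropy so lost puts the reaction energy in free energy above the electronic one.

The trifluoromethyl member has a reaction energy of -38.7 kcal/mol in electronic energy, the ethyl member one of -32.5 kcal/mol, so that the trifluoromethyl member lies 6.2 kcal/mol lower.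

In free energy the trifluoromethyl member shows a reaction energy of -19.6 kcal/mol, the ethyl member one of -14.3 kcal/mol, so that the trifluoromethyl member lies 5.3 kcal/mol lower.

The difference, the ethyl member's reaction energy less the trifluoromethyl member's, is what a formal exchange would cost or give: the ethyl member's reaction forwards together with the trifluoromethyl member's backwards.

The step from electronic energy to free energy changes the reaction energy of the trifluoromethyl member by +19.1 kcal/mol and that of the ethyl member by +18.2 kcal/mol; with its sign, the difference is +6.2 kcal/mol before and +5.3 kcal/mol after the change, 0.9 kcal/mol apart.

For 480 pairs from 376 reactions of the class, 0.5 kcal/mol is the median size of a difference's change, 18.6 kcal/mol that of a reaction energy's shift; in eight pairs out of ten the change is 1.0 kcal/mol or less; 374 pairs can be ranked in electronic energy, and in free energy the ranking is unchanged in 337, reversed in none and lost, as too close, in 37; this pair is part of that count.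

If the pair is a new one of this class, estimate the difference in free energy by the one in electronic energy; eight times out of ten the two lie within 1.0 kcal/mol; of the 374 ranked pairs the ranking survives in 337; one reaction energy alone shifts by 18.6 kcal/mol in the median, at least double the 0.5 kcal/mol of a difference; agreement between the two settings is counted; the accuracy of the harmonic treatment is a separate matter.

The rule, applied to this pair, misses by 0.9 kcal/mol, within the 1.0 kcal/mol allowed; the trifluoromethyl member stays the lower member, in electronic energy and in free energy.

How often such an estimate holds was counted on some computed cases of the class; for further cases it may hold less often.

The def2-SVP basis is too small for the bonds of oxidised sulfur. The electronic reaction energies are better taken from ωB97M-V/def2-TZVP, which on the same geometries gives -31.4 kcal/mol for the trifluoromethyl member and -26.4 kcal/mol for the ethyl member.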